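`CC(C)(C)[CH2:2]/[CH:8]=[CH:5]\[CH:4]=[CH:10]/[CH:9]=[CH2:1]>>CC(C)(C)/[CH:2]=[CH:8]/[CH:5]=[CH:4]\[CH:10]=[CH:9]/[CH3:1]`

`F[CH2:2]/[CH:8]=[CH:5]\[CH:4]=[CH:10]/[CH:9]=[CH2:1]>>F/[CH:2]=[CH:8]/[CH:5]=[CH:4]\[CH:10]=[CH:9]/[CH3:1]`

The pair shown is made of two reactions of a single class: from left to right as drawn, a [1,7]-sigmatropic hydrogen shift each time.

The tert-butyl member and the fluoro member share one open chain of seven labelled carbons, linked in the sequence C2, C8, C5, C4, C10, C9, C1, and one named hydrogen, H2. On the left-hand side of each stands a chain with a saturated C2, which carries H2, and a methylene end at C1. On the right-hand side stands its isomer: C2 is a doubly bonded carbon, and C1 is a methyl end that carries the former H2. In both reactions H2-C1 forms and H2-C2 breaks. Along the chain, C2-C8 rises to a double bond, C5-C4 rises to a double bond and C10-C9 rises to a double bond. C8-C5 drops to a single bond, C4-C10 drops to a single bond and C9-C1 drops to a single bond. The one changed group is the tert-butyl group in the tert-butyl member and a fluorine atom in the fluoro member. It sits directly on C2 on both sides, so on an atom whose bonds change: on the left-hand side C2 holds it along with H2, on the right-hand side C2 holds it at the double bond to C8. C1, the other atom bonded to H2, lies at the opposite end of the chain from it.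

Structures are not part of the comparison: reactants and products are those optimised at B3LYP-D3(BJ)/def2-SVP for both levels; right-hand side less left-hand side, taken between the reactant and the product, each at its lowest located minimum: that is either member's reaction energy; a difference of 1.0 kcal/mol or less is too close to call; above that, the lower reaction energy is the more negative or less positive one; neither the kind of energy nor the medium changes: each number is an electronic reaction energy in the gas phase.

For the reaction energy at B3LYP-D3(BJ)/def2-SVP the calculation returns -2.5 kcal/mol for the tert-butyl member and -4.7 kcal/mol for the fluoro member; the difference comes to 2.2 kcal/mol, and the lower value belongs to the fluoro member.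

At ωB97M-V/def2-TZVP the tert-butyl member shows a reaction energy of -1.9 kcal/mol, the fluoro member one of -4.4 kcal/mol: a difference of 2.5 kcal/mol, and the fluoro member lies lower.

The difference, the fluoro member's reaction energy less the tert-butyl member's, is what a formal exchange would cost or give: the fluoro member's reaction forwards together with the tert-butyl member's backwards.

Between B3LYP-D3(BJ)/def2-SVP and ωB97M-V/def2-TZVP the shifts in reaction energy are +0.6 kcal/mol for the tert-butyl member, +0.3 kcal/mol for the fluoro member; the difference reads -2.2 kcal/mol at B3LYP-D3(BJ)/def2-SVP and -2.5 kcal/mol at ωB97M-V/def2-TZVP and so changes by 0.3 kcal/mol.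

From 66 reactions of this class 164 pairs were formed and counted: the median sizes are 0.7 kcal/mol for the shift of a reaction energy and 1.2 kcal/mol for the change of a difference; in eight pairs out of ten the change stays at 2.3 kcal/mol or less; for the 96 pairs that can be ranked at B3LYP-D3(BJ)/def2-SVP, the ranking at ωB97M-V/def2-TZVP is the same in 80, reversed in none and too close to call in 16; this pair was itself counted.

For one more pair from the class, estimate the difference at ωB97M-V/def2-TZVP by the one at B3LYP-D3(BJ)/def2-SVP; eight times out of ten the two lie within 2.3 kcal/mol; of the 96 ranked pairs the ranking survives in 80; here the difference is no steadier than a single reaction energy, whose median shift is 0.7 kcal/mol against 1.2 kcal/mol; agreement between the two settings is counted; the accuracy of either level is a separate matter.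

The rule, applied to this pair, misses by 0.3 kcal/mol, within the 2.3 kcal/mol allowed; at B3LYP-D3(BJ)/def2-SVP as at ωB97M-V/def2-TZVP, the lower reaction energy belongs to the fluoro member.

How often such an estimate holds was counted on some computed cases of the class; for further cases it may hold less often.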